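`CN(C)C(=O)[c:11]1[c:4]([O:3][CH2:12][CH:1]=[CH2:10])[cH:2]c[cH:5][cH:9]1`

The ring carbon C11 carries a dimethylamide group. Its ring neighbour C4 carries O3, and O3 is bonded to the allyl chain C12, C1, C10, in which C10 is the terminal methylene carbon.

The step as drawn is `CN(C)C(=O)[c:11]1[c:4]([O:3][CH2:12][CH:1]=[CH2:10])[cH:2]c[cH:5][cH:9]1>>CN(C)C(=O)[C@:11]1([CH2:10][CH:1]=[CH2:12])[C:4](=[O:3])[CH:2]=C[CH:5]=[CH:9]1`.

The step drawn here, read from left to right, is a Claisen-type [3,3]-sigmatropic rearrangement of an allyl vinyl or allyl aryl ether, sulfide or amine.

Which bonds change? C11-C10 forms and O3-C12 breaks. C4-O3 rises to a double bond, C12-C1 rises to a double bond, and C1-C10 drops to a single bond. Inside the ring, C5-C9 rises to a double bond, while C9-C11 and C11-C4 each drop to a single bond. In the product C11 bears both the dimethylamide group and the allyl chain. At the saddle point six of the labelled atoms form a ring, in a chair.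

How high does that saddle point lie? Several correct numbers can be quoted for it, so the convention comes first. Energies are given in electronic energy at ωB97M-V/def2-TZVP//B3LYP-D3(BJ)/def2-SVP in the gas phase and a barrier is counted from the reactant at its lowest located minimum, unless something else is named. The calculation gives a barrier of 38.1 kcal/mol at ωB97M-V/def2-TZVP//B3LYP-D3(BJ)/def2-SVP in the gas phase, in electronic energy, above the reactant at its lowest located minimum.

What does zero-point energy make of this number? The saddle point then stands at a barrier of 36.7 kcal/mol at ωB97M-V/def2-TZVP//B3LYP-D3(BJ)/def2-SVP in the gas phase, in electronic energy with zero-point energy, above the reactant at its lowest located minimum.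

And in enthalpy? Here the step has a barrier of 36.3 kcal/mol at ωB97M-V/def2-TZVP//B3LYP-D3(BJ)/def2-SVP in the gas phase, in enthalpy, above the reactant at its lowest located minimum.

What does free energy give? With every vibration treated as harmonic, the step shows a barrier of 38.2 kcal/mol at ωB97M-V/def2-TZVP//B3LYP-D3(BJ)/def2-SVP in the gas phase, in free energy (harmonic, 1 atm), above the reactant at its lowest located minimum.

Does the treatment of the soft vibrations matter? The treatment of low modes after Grimme gives each vibration an entropy between that of a harmonic oscillator and that of a free rotor, closer to the rotor the softer the vibration, while zero-point energy and enthalpy stay harmonic. Treated in this way, the step has a barrier of 37.5 kcal/mol at ωB97M-V/def2-TZVP//B3LYP-D3(BJ)/def2-SVP in the gas phase, in free energy (low modes after Grimme, 1 atm), above the reactant at its lowest located minimum.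

What of the standard state? Taken on the molar scale, the harmonic treatment yields a barrier of 38.2 kcal/mol at ωB97M-V/def2-TZVP//B3LYP-D3(BJ)/def2-SVP in the gas phase, in free energy (harmonic, 1 M), above the reactant at its lowest located minimum. On that same scale, the treatment after Grimme yields a barrier of 37.5 kcal/mol at ωB97M-V/def2-TZVP//B3LYP-D3(BJ)/def2-SVP in the gas phase, in free energy (low modes after Grimme, 1 M), above the reactant at its lowest located minimum.

From where is the count made? One molecule rearranges here, so there are no two partners to separate. The path, though, has a starting point of its own. Counted from there, the saddle point lies at a barrier of 37.3 kcal/mol at ωB97M-V/def2-TZVP//B3LYP-D3(BJ)/def2-SVP in the gas phase, in electronic energy, above the minimum at the reactant end of the path.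

Where does the step lead? The step has a 9.7 kcal/mol reaction energy at ωB97M-V/def2-TZVP//B3LYP-D3(BJ)/def2-SVP in the gas phase, in electronic energy, between the minima at the two ends of the path. The calculation also has an 11.1 kcal/mol reaction energy at B3LYP-D3(BJ)/def2-SVP in the gas phase, in electronic energy, between the minima at the two ends of the path.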